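Question: how does the ring of `Cc1n[nH]c(O)c1N` close a bond across itself to give `CC1=C(N)C2(O)NN12`, where on the path does the transition state lie, and how high is the barrier?

Start with the groups on the reacting atoms, read from `C[c:1]1[n:4][nH][c:8](O)[c:3]1N>>C[C:1]1=[C:3](N)[C:8]2(O)N[N:4]12`. C1 carries a methyl group and is bonded to N4 and to C3. C3 carries an amino group and sits between C1 and C8. C8 carries a hydroxyl group and is bonded to C3 and to the ring nitrogen that bears a hydrogen. That nitrogen is in turn bonded to N4, which closes the five-membered ring. N4 and C8 are therefore one atom apart across the ring, with the hydrogen-bearing nitrogen between them. The one bond that forms is C8-N4. With it a three-membered ring of C8, N4 and the nitrogen between them appears, fused to a four-membered ring of C1, C3, C8 and N4. No atom leaves and none is added.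

From the structures the forecaster reasoned that the cost would come from giving up the delocalized five-membered ring and building two small fused rings. It reasoned that the product should lie well above the reactant, so that the barrier would have to exceed that gap. The forecaster thought that the amino and hydroxyl groups would give no help, since C8 would become a saturated carbon. It reasoned that the changes at N4 and C8 would be coupled, so that a single transition state with no intermediate was expected. The forecaster argued that the new bond would be complete only when the ring had been much distorted, so the transition state should look like the product.

Now the path itself, from the reactant end. Two conventions come in here: energies are given in electronic energy at B3LYP-D3(BJ)/def2-SVP in the gas phase, unless something else is named, and a barrier is counted from the minimum at the reactant end of the path; and by bond order is meant the Wiberg bond order in the IAO basis, by charge the IAO charge. The thing to look at near the start of the stretch is the distance between C8 and N4: 7% into the stretch of the path in which the bonds change, the electronic energy at B3LYP-D3(BJ)/def2-SVP in the gas phase stands at 97.0 kcal/mol above the minimum at the reactant end of the path; C8-N4 is 1.99 Å long (bond order 0.22). Where does the top of the path lie? The calculation places it so: the transition state lies at 26% of the stretch of the path in which the bonds change. On the position, the blind forecast that the transition state would be late does not hold: judged by how far the bond changes have come, the transition state is early. At that top the calculation gives a barrier of 100.2 kcal/mol in electronic energy above the minimum at the reactant end of the path at B3LYP-D3(BJ)/def2-SVP in the gas phase. Beside it, on the same geometries, stands a barrier of 95.3 kcal/mol in electronic energy above the minimum at the reactant end of the path at ωB97M-V/def2-TZVP//B3LYP-D3(BJ)/def2-SVP in the gas phase. On the height, the blind forecast of 68.0 kcal/mol for the barrier in electronic energy above the minimum at the reactant end of the path at B3LYP-D3(BJ)/def2-SVP in the gas phase came out 32.2 kcal/mol too low.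

Next, look at the same pair of atoms at the product end of the stretch, where the three-membered ring is drawn closed: 98% into the stretch of the path in which the bonds change, the electronic energy at B3LYP-D3(BJ)/def2-SVP in the gas phase stands at 82.2 kcal/mol above the minimum at the reactant end of the path; C8-N4 is 1.47 Å long (bond order 0.90). What remains is the shape of the path between these ends: the blind forecast that the path would run in one stage holds: the path has a single stage.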